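`C1CCC(/[CH:3]=[S+:7]/[O-:9])C1.C[C:4]#[C:1]Br`

Take nothing on trust, and count the atoms. Five of them make up the ring in which the bonds change: C3, S7, O9, C4 and C1. The reaction as drawn is `C1CCC(/[CH:3]=[S+:7]/[O-:9])C1.C[C:4]#[C:1]Br>>C[C:4]1=[C:1](Br)[C@@H:3](C2CCCC2)[S:7][O:9]1`. As drawn, from left to right, this step is a 1,3-dipolar cycloaddition of a sulfine (a thiocarbonyl oxide) to an alkyne.

On the left stands `[O-:9]/[S+:7]=[CH:3]/C1CCCC1`. C3 bears one hydrogen and a cyclopentyl ring, and a double bond joins it to S7. S7 has a formal positive charge, O9 a formal negative one, and a single bond joins the two. Beside it stands `C[C:4]#[C:1]Br`, in which a triple bond joins C4 to C1; C4 bears the methyl group and C1 the bromine. Now check the right-hand side atom by atom. S7 is bonded to C3 and O9, O9 to C4, C4 to C1, and C1 to C3, so a ring closes. C1 still bears the bromine, C4 the methyl group and C3 the cyclopentyl ring, and the formal charges are gone. Two bonds must form, C3-C1 and O9-C4. C3-S7 drops to a single bond. C1-C4, triple on the left, is a double bond on the right.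

A sceptic wants the terms of every number stated in advance. What follows is electronic energy at B3LYP-D3(BJ)/def2-SVP in the gas phase wherever nothing else is named, with each barrier counted from the complex of the two partners. The bond orders are of Wiberg's kind, in the IAO basis.

How far apart do C3 and C1 stand, and O9 and C4, near the start of the stretch? At 4% of the stretch of the path in which the bonds change the electronic energy at B3LYP-D3(BJ)/def2-SVP in the gas phase is 10.0 kcal/mol above the complex of the two partners, with C3-C1 at 2.68 Å (bond order 0.06), O9-C4 at 2.55 Å (0.06).

The next test concerns each new bond on its own terms. Where along the stretch does each of them reach its midpoint? C3-C1 is half changed at 49% of the stretch of the path in which the bonds change, and O9-C4 is half changed at 58% of that stretch.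

Does the path break into stages anywhere? The path runs in one stage.

And where does the transition state lie? The transition state comes at 36% of the stretch of the path in which the bonds change. Judged by how far the bond changes have come, the transition state is early.

How high is the climb, and what does a second level make of it? The saddle point carries a 17.2 kcal/mol barrier in electronic energy above the complex of the two partners at B3LYP-D3(BJ)/def2-SVP in the gas phase. Beside it the calculation sets a 24.7 kcal/mol barrier in electronic energy above the complex of the two partners at ωB97M-V/def2-TZVP//B3LYP-D3(BJ)/def2-SVP in the gas phase.

One further look at C3-C1 and O9-C4: what are their lengths and bond orders at that saddle point? At 36% of the stretch of the path in which the bonds change the electronic energy at B3LYP-D3(BJ)/def2-SVP in the gas phase is 17.2 kcal/mol above the complex of the two partners, with C3-C1 at 2.28 Å (bond order 0.31), O9-C4 at 2.22 Å (0.25).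

The point at 36% of that stretch is not the path's end: its energy stands 81.3 kcal/mol above the minimum at the product end of the path. The whole path carries a reaction energy in electronic energy between the minima at the two ends of the path at B3LYP-D3(BJ)/def2-SVP in the gas phase that comes to -64.1 kcal/mol. Oxidised sulfur needs a larger basis than def2-SVP. B3LYP-D3(BJ)/def2-SVP puts this step's reaction energy too low: on the same geometries ωB97M-V/def2-TZVP gives -55.5 kcal/mol.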